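A: The step as drawn: `[Pd:1]([Br:6])([CH2:4][CH2:5]c1c(cccc1)N1CCN(c2ccc(NC(C)=O)cc2)CC1)<-[P:3](C(C)(C)C)(C(C)(C)C)c1c(-c2ccccc2)cccc1>>[PdH:1]<-1([Br:6])(<-[CH2:4]=[CH:5]1c1ccccc1N1CCN(c2ccc(cc2)NC(C)=O)CC1)<-[P:3](C(C)(C)C)(C(C)(C)C)c1c(-c2ccccc2)cccc1`.

B: Begin at the acetamide end. Its nitrogen sits on a benzene ring, and the opposite ring carbon carries a piperazine. The far nitrogen of that piperazine holds a second benzene ring, whose neighbouring ring carbon bears C5, and C5 leads through C4 to Pd1.

A: What else sits on the metal?

B: At the start Pd1 carries a biphenylyl di-tert-butylphosphine and bromide. The drawing omits it, but at the start H5 and C5 are already held by Pd1, an agostic contact.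

A: What happens in the step?

B: What happens here is the loss of a beta hydrogen from a palladium alkyl to the metal. In the drawing Pd1-H5 forms while C5-H5 breaks; C5 joins Pd1 as part of the bound alkene.

A: Where do the numbers come from?

B: Energies and structures come from OrbMol v2, which is a neural network potential.

A: What stands across the metal at each end?

B: At the start C4 stands across Pd1 from P3, at the end the former H5 from Br6; rearranged forms were not computed. This is one step of the cycle, from a complex taken as formed.

A: A forecaster went first, with the drawing, the kind of step and a note on the starting form, and no number.

B: The forecaster judged the start to be far along the path, with the stretched carbon-hydrogen bond already donating to palladium from the site opposite bromide, and saw no need for ligand loss or rotation. It reasoned that the barrier would be small, as the agostic stabilisation had to be given up before the palladium-hydride bond was fully paid back. It liked the geometry too, as elimination placed the weaker alkene opposite phosphorus in place of C4 and put the new hydride opposite bromide. It thought the aryl group on C5 would stabilise the saddle point and the end form, though the ortho bulk limited the gain. Trading a carbon-hydrogen bond for a palladium-hydride bond and an alkene bond looked roughly balanced, which led it to a mildly uphill step. It pictured a fairly late saddle point, with Pd1-H5 almost formed and C5-H5 substantially stretched.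

A: What did the calculation find for the geometry?

B: C5-H5 is 1.21 Å at the start and 1.61 Å at the transition state. Pd1-H5 passes from 1.55 Å in the transition state to 1.51 Å at the end. At the start Pd1-C5 is 2.30 Å, at the saddle point 2.25 Å. At the start Pd1-C4 is 2.01 Å, at the transition state 2.13 Å, at the end 2.33 Å. At the saddle point C4-C5 stands at 1.40 Å; it is 1.48 Å at the start and 1.36 Å at the end. Pd1-P3 comes to 2.36 Å at the saddle, against 2.42 Å at the start and 2.29 Å at the end. Pd1-Br6 moves from 2.46 Å through 2.53 Å at the saddle to 2.58 Å.

A: How did the forecast of the saddle point fare?

B: The guess for Pd1-H5 in the transition state, 1.61 Å, was 0.06 Å too long. On C5-H5 at the transition state the forecaster gave 1.50 Å, which is 0.11 Å too short.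

A: And the energies?

B: OrbMol v2 aims to copy ωB97M-V/def2-TZVPD, and a small network trained at that level on like steps corrected the electronic energies. Zero-point energy is not part of the electronic energies, while a hydrogen moves in this step. Barriers start from the first minimum, as gas-phase electronic energy. The path passes through a saddle point 1.5 kcal/mol above the start. One starting conformer lies behind the barrier. For the barrier the guess stood at 5.0 kcal/mol, 3.5 kcal/mol too high. Counted from the start, the final form is 3.6 kcal/mol lower. The forecast of 3.0 kcal/mol for end minus start lay 6.6 kcal/mol too high. In one direction, forward or back, the barrier is near the error of the method.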